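`CO[C:7]#[CH:2].C[BH:4]C`

The question is what this step makes of its two molecules, bond by bond, and what correction belongs to its reaction energy. A methoxy group sits on the alkyne carbon C7, one hydrogen sits on the alkyne carbon C2, and two methyl groups sit on B4 beside H4: `CO[C:7]#[CH:2].C[BH:4]C>>CO[C:7](=[CH2:2])[B:4](C)C`. As drawn, from left to right, this step is a hydroboration of an alkyne by a free monomeric borane, boron and hydrogen adding to one side over four centres. On the left stand two molecules, the alkyne `[CH:2]#[C:7]OC`, methoxyacetylene, and the borane `C[BH:4]C`, dimethylborane; on the right stands one molecule, the alkene `[CH2:2]=[C:7](OC)[B:4](C)C`. The new bond C7-B4 forms at the carbon that bears the methoxy group, and the new bond C2-H4 forms at the terminal carbon. B4-H4 breaks. C7-C2, a triple bond in the alkyne, stands as a double bond in the product. C2 is a methylene end in the product, with the former H4 as one of its two hydrogens. B4 has three carbon neighbours in the product: C7 and the two methyl carbons. In this class two molecules become one; both reaction energies are differences between the separate, relaxed molecules of the two sides, product side less reactant side; a single level serves throughout, B3LYP-D3(BJ)/def2-SVP in the gas phase, for geometries and harmonic frequencies too. A correction of +4.6 kcal/mol leads from this step's reaction energy of -64.1 kcal/mol in electronic energy to -59.5 kcal/mol with zero-point energy. Every vibration keeps some energy even at absolute zero, its zero-point energy; one molecule made from two has more vibrations than the two had together. Whatever the class, over 22,029 computed steps in which two molecules become one, the largest with 28 non-hydrogen atoms, around a median of +4.5 kcal/mol, four in five of the corrections lie from +3.4 kcal/mol to +5.6 kcal/mol; for a step whose class is not counted, that gives: electronic reaction energy plus 4.5 kcal/mol, margin 1.1 kcal/mol. That margin comes from the classes counted, most of them cycloadditions, and holds less often outside them. In this one class 104 steps are counted: median correction +4.4 kcal/mol, four fifths of them between +3.8 kcal/mol and +4.6 kcal/mol; this step lies at the upper end of that range. For a further step of the class: add 4.4 kcal/mol to its electronic reaction energy to obtain the one with zero-point energy; margin 0.6 kcal/mol (how far that range reaches from its median); both margins are on the correction between the two kinds of energy, neither on the level's own error. For this step the count of molecules alone leads to -59.6 kcal/mol, the calculation to -59.5 kcal/mol: a gap of 0.1 kcal/mol, inside the count's margin of 1.1 kcal/mol. Worked with the class's median, -64.1 kcal/mol plus 4.4 kcal/mol comes to -59.7 kcal/mol, 0.2 kcal/mol from the computed -59.5 kcal/mol, inside the class's margin of 0.6 kcal/mol; the nearer estimate is the coarser one.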